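On seeing `COc1ccc(/[CH:3]=[CH:6]/[CH2:5][O:4][CH:9]=[CH2:7])cc1>>COc1ccc([C@@H:3]([CH2:7][CH:9]=[O:4])[CH:6]=[CH2:5])cc1`, the forecaster thought at once of the methoxyphenyl ring on C3.

The step drawn here, read from left to right, is a Claisen-type [3,3]-sigmatropic rearrangement of an allyl vinyl or allyl aryl ether, sulfide or amine.

Read the drawing atom by atom. The methoxyphenyl ring stands on C3, and C3 is joined by a double bond to C6. C6 carries the methylene carbon C5, and C5 is tied through O4 to the vinyl unit, which is C9 with its end carbon C7. C7-C3 forms and O4-C5 breaks. C9-O4 rises to a double bond and C7-C9 drops to a single bond. C5-C6 rises to a double bond and C6-C3 drops to a single bond. The methoxy group and the rest of the ring stay as drawn. In the product, C3 carries the ring, a vinyl group made of C6 and C5, and a two-carbon chain that ends in the aldehyde carbon C9. The reacting atoms C3, C6, C5, O4, C9 and C7 form a ring of six atoms. At the saddle point of this path they lie roughly as in the boat form of cyclohexane, not as in its chair form.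

The forecaster reasoned that C3 would take on partial radical or cationic character at the transition state. It reasoned that the electron-rich ring should stabilise that character. The forecaster concluded that this should favour an arrangement with O4-C5 stretched a good way and C7-C3 still long. The forecaster argued that the conjugation between the ring and the C6-C3 double bond would be lost as C3 pyramidalized. It expected that loss to make the climb costlier than for a plain alkyl-substituted ether. The forecaster judged that the boat should pay extra for lacking the staggered arrangement of a chair. The forecaster expected these costs to push the barrier up. For the lengths, the forecaster expected O4-C5 to stretch a good deal and C7-C3 to stay the longer of the two at the transition state. The forecaster pictured both bonds as roughly equally far through their change, and it concluded that the transition state would be central.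

For the energies, what follows is free energy (low modes after Grimme, 1 atm) at ωB97M-V/def2-TZVP on geometries from B3LYP-D3(BJ)/def2-SVP in the gas phase, with each barrier counted from the minimum at the reactant end of the path, wherever nothing else is named. The climb from the ether comes out as a 35.4 kcal/mol barrier at ωB97M-V/def2-TZVP//B3LYP-D3(BJ)/def2-SVP in the gas phase, in free energy (low modes after Grimme, 1 atm), above the minimum at the reactant end of the path. The blind forecast of 33.0 kcal/mol for the barrier in free energy (low modes after Grimme, 1 atm) above the minimum at the reactant end of the path at ωB97M-V/def2-TZVP//B3LYP-D3(BJ)/def2-SVP in the gas phase was 2.4 kcal/mol too low. The step as a whole comes to a -12.6 kcal/mol reaction energy at ωB97M-V/def2-TZVP//B3LYP-D3(BJ)/def2-SVP in the gas phase, in free energy (low modes after Grimme, 1 atm), between the minima at the two ends of the path.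

Now the geometry of the top of the climb, where the calculation finds a single imaginary frequency of 346i cm-1. Of the stretching of the two forming and breaking bonds in the imaginary mode, O4-C5 makes up 62%. The bond that breaks starts with an O4-C5 distance of 1.42 Å at the reactant end of the path, and the optimised saddle point has an O4-C5 distance of 2.08 Å at the transition state. The forecast of 2.05 Å for O4-C5 was 0.03 Å too short, which counts as a hit. The new bond ends with a C7-C3 distance of 1.56 Å at the product end of the path, and the structure at the top has a C7-C3 distance of 2.49 Å at the transition state. The forecast of 2.35 Å for C7-C3 was 0.14 Å too short, which counts as a hit.

How far has each bond come at that point? The charges are IAO charges and the bond orders are of Wiberg's kind, in the IAO basis, at B3LYP-D3(BJ)/def2-SVP. The two bonds drawn as made and broken stand at a C7-C3 bond order of 0.26 at the transition state and an O4-C5 bond order of 0.31. Around the oxygen end of the ring the computed structure has a C9-O4 bond order of 1.45 and a C7-C9 bond order of 1.50. Around the other end it has a C5-C6 bond order of 1.49 and a C6-C3 bond order of 1.42. On the oxygen the charge goes from a charge of -0.33 e on O4 at the reactant end of the path to a charge of -0.44 e on O4 at the transition state. On the methylene carbon that lets go of it, the pair is a charge of -0.04 e on C5 at the reactant end of the path and a charge of -0.14 e on C5 at the transition state.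

As for the course of the step, along the path the bonds change in one stage. In sequence, along the path O4-C5 changes before C7-C3. Put in figures, C7-C3 has made 27% of its change in bond order at the transition state, and O4-C5 has made 67% of its change in bond order. That gap is wider than in the forecaster's picture of two roughly equally advanced bonds. At the transition state, C7-C3 is less advanced than O4-C5. On average the two forming and breaking bonds stand at 47% of their change in bond order at the transition state. The blind forecast that the transition state would be central holds: the saddle point is central.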